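The forecaster saw the structures and the bonds that change. It saw no computed number: no barrier, no length, no charge. I start where it started, with the drawing. The step as drawn is `Clc1ccc(/[CH:1]=[S+:8]/[O-:3])cc1.CC[C:6]#[CH:9]>>CC[C:6]1=[CH:9][C@@H:1](c2ccc(Cl)cc2)[S:8][O:3]1`.

As drawn, from left to right, this step is a 1,3-dipolar cycloaddition of a sulfine (a thiocarbonyl oxide) to an alkyne.

Partner A is `[O-:3]/[S+:8]=[CH:1]/c1ccc(Cl)cc1`, which bears C1, O3 and S8, and partner B is `[CH:9]#[C:6]CC`, which bears C6 and C9.

I read the atoms off one by one. S8 is bonded to C1 and O3. C1 bears a hydrogen and a chlorinated benzene ring. O3 carries the formal minus charge and S8 the formal plus. C6 bears the ethyl group, and C9 is the terminal carbon with its hydrogen. Two bonds form: C1-C9 and O3-C6. C1-S8 drops to a single bond. C9-C6 is drawn triple in partner B and double in the product. The product ring has five atoms: C1, C9, C6, O3 and S8. That much is fixed by the drawing, and I move on.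

Now for what the forecaster expected. The forecaster reasoned that the filled orbital of the sulfine would weigh most on C1. It reasoned that the ethyl group would raise the coefficient of the empty alkyne orbital on C9, which is probably mistaken: an alkyl group usually makes that orbital slightly larger on the carbon that bears it, here C6. It concluded that C1-C9 would be the leading contact and that O3-C6 would trail. The forecaster expected a definite distance for each bond at the transition state, with O3-C6 the longer. The forecaster argued that the linear triple bond would have to bend considerably. It argued that an unactivated alkyl alkyne would have no polarizing group to narrow the gap. The forecaster judged the barrier from those two burdens. The count should start at a complex of the two partners. The forecaster judged the transition state to be central.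

I leave that now and turn to the calculation. I go to the transition state first. The calculation locates it with a single imaginary frequency of 431i cm-1. Along the path the bonds change in one stage.

I take C1-C9. The optimised structure has a C1-C9 distance of 2.16 Å at the transition state. The forecast of 2.15 Å for C1-C9 is 0.01 Å shorter than the calculated value and counts as a hit.

Now the carbon-oxygen contact. In the same structure I read an O3-C6 distance of 2.22 Å. The forecast of 2.45 Å for O3-C6 is 0.23 Å longer than the calculated value. For scale I look at the closed ring, which has a C1-C9 distance of 1.51 Å at the product end of the path and an O3-C6 distance of 1.36 Å.

Next come the orbitals. The gap from the HOMO of partner A to the LUMO of partner B at B3LYP-D3(BJ)/def2-SVP, 7.3 eV, is larger than the gap from the HOMO of partner B to the LUMO of partner A at B3LYP-D3(BJ)/def2-SVP, 4.5 eV.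

Energies are next, and I need a convention before any of them. Unless something else is named, an energy here is a free energy (low modes after Grimme, 1 M) at ωB97M-V/def2-TZVP on geometries from B3LYP-D3(BJ)/def2-SVP in the gas phase, and a barrier is counted from the complex of the two partners. What does it cost to bend the partners? The electronic distortion energy of partner B at B3LYP-D3(BJ)/def2-SVP in the gas phase, 9.0 kcal/mol, is smaller than that of partner A, 10.9 kcal/mol. The attraction between them comes out as an electronic interaction energy of -10.9 kcal/mol between the two distorted partners at the transition state at B3LYP-D3(BJ)/def2-SVP in the gas phase. The whole step comes with a reaction energy of -43.5 kcal/mol in free energy (low modes after Grimme, 1 M) between the minima at the two ends of the path at ωB97M-V/def2-TZVP//B3LYP-D3(BJ)/def2-SVP in the gas phase.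

I want the climb now. A plain electronic count gives a 9.1 kcal/mol barrier in electronic energy above the separated molecules at B3LYP-D3(BJ)/def2-SVP in the gas phase. Counted by the convention I fixed, the step has a 24.5 kcal/mol barrier in free energy (low modes after Grimme, 1 M) above the complex of the two partners at ωB97M-V/def2-TZVP//B3LYP-D3(BJ)/def2-SVP in the gas phase. The blind forecast of 27.5 kcal/mol for the barrier in free energy (low modes after Grimme, 1 M) above the complex of the two partners at ωB97M-V/def2-TZVP//B3LYP-D3(BJ)/def2-SVP in the gas phase lies 3.0 kcal/mol over the calculated value.

One question stays, and it needs a definition. The charges are IAO charges and the bond orders are of Wiberg's kind, in the IAO basis, at B3LYP-D3(BJ)/def2-SVP. How far have the bonds come at the transition state? The forming bonds carry a bond order of 0.36 for C1-C9 at the transition state and a bond order of 0.26 for O3-C6. The bonds drawn in the partners carry a bond order of 1.27 for C1-S8, a bond order of 2.47 for C9-C6 and a bond order of 1.15 for O3-S8. On average the two forming bonds stand at 30% of their change in bond order. The blind forecast that the transition state would be central does not hold: the transition state is early.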